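`CC(C)(C)[c:4]1[n:2][s:3][c:5](=O)[o:6]1>>CC(C)(C)[C:4]#[N+:2][S-:3].O=[C:5]=[O:6]`

`O=[c:5]1[o:6][c:4](-c2ccccc2Cl)[n:2][s:3]1>>O=[C:5]=[O:6].Clc1ccccc1[C:4]#[N+:2][S-:3]`

One class holds both reactions shown: taken from left to right as drawn, either one is a loss of carbon dioxide from a 1,3,4-oxathiazol-2-one to a nitrile sulfide.

The tert-butyl member and the 2-chlorophenyl member have the same five-membered ring on the left-hand side, with C4, N2, S3, C5 and O6 in that sequence around it and an exocyclic oxygen double-bonded to C5. That ring is one molecule. The right-hand side of each reaction has two molecules: carbon dioxide, which holds C5 and O6, and a nitrile sulfide, an open chain of C4, N2 and S3. Two bonds of the ring are gone on the right-hand side: C4-O6 and S3-C5. No bond joins a pair of atoms that were unbonded on the left-hand side. C4-N2 is drawn as a triple bond in the chain, and C5-O6 as a double bond in carbon dioxide. The chain carries formal charges, positive on N2 and negative on S3.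

The one group that is changed stands on C4, an atom whose bonds change, and it stays on C4 on the right-hand side, at the carbon end of the chain. It is tert-butyl in the tert-butyl member and 2-chlorophenyl in the 2-chlorophenyl member. The chlorine of the latter sits further off, on the phenyl carbon next to the one bonded to C4.

The structures of reactants and products were optimised once, at B3LYP-D3(BJ)/def2-SVP, and their harmonic frequencies come from that level too; for both members the reaction energy is taken between the separate, relaxed molecules of the two sides, right-hand side less left-hand side; a difference of 1.0 kcal/mol or less is too close to call; above that, the lower reaction energy is the more negative or less positive one; only the kind of energy changes; level and medium stay B3LYP-D3(BJ)/def2-SVP and the gas phase; the conditions behind a free energy are an ideal gas at 1 atm for each molecule, and 298.15 K; two product molecules have more free motion than the one reactant had, and only the free energy counts that gain of entropy.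

For the reaction energy in electronic energy the calculation returns 16.2 kcal/mol for the tert-butyl member and 10.4 kcal/mol for the 2-chlorophenyl member, so that the 2-chlorophenyl member lies 5.8 kcal/mol lower.

Taken in free energy, the reaction energy is 2.5 kcal/mol in the tert-butyl member's case and -3.2 kcal/mol in the 2-chlorophenyl member's, so that the 2-chlorophenyl member lies 5.7 kcal/mol lower.

The 2-chlorophenyl member's reaction energy less the tert-butyl member's equals the energy of an exchange on paper, in which the 2-chlorophenyl member's reaction runs forwards and the tert-butyl member's backwards.

The tert-butyl member's reaction energy shifts by -13.7 kcal/mol between electronic energy and free energy; the 2-chlorophenyl member's shifts by -13.6 kcal/mol: the difference goes from -5.8 kcal/mol to -5.7 kcal/mol, a change of 0.1 kcal/mol.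

The count for this class covers 189 pairs built from 157 reactions: by size, reaction energies shift by 14.0 kcal/mol in the median and differences change by 0.2 kcal/mol; eight in ten differences change by no more than 0.5 kcal/mol; ranking is possible in electronic energy for 50 pairs: in free energy the ranking comes out the same in 43, opposite in none, too close to call in 7; the pairs counted for the class include this pair.

On a further pair from this class, take the difference as it stands in electronic energy and use that value in free energy: eight pairs out of ten stay within 0.5 kcal/mol; in 43 of the 50 ranked pairs the lower member stays the same; one reaction energy alone shifts by 14.0 kcal/mol in the median, at least double the 0.2 kcal/mol of a difference; whether the harmonic treatment is right in itself, these counts do not say.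

In this pair the difference changes by 0.1 kcal/mol, within the rule's 0.5 kcal/mol; and the 2-chlorophenyl member keeps the lower reaction energy from electronic energy to free energy.

How often such an estimate holds was counted on some computed cases of the class; for further cases it may hold less often.

On the same geometries ωB97M-V/def2-TZVP gives electronic reaction energies of +21.8 kcal/mol for the tert-butyl member and +17.9 kcal/mol for the 2-chlorophenyl member. In free energy that makes +4.3 kcal/mol for the 2-chlorophenyl member, so the sign there depends on the level.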